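Start with what you can read off the drawing, and keep your eye on the labels: `C[C:8](=[O:9])[N-:7][N+:6]#[C:4]c1ccc([N+](=O)[O-])cc1>>C[c:8]1[o:9][c:4](-c2ccc([N+](=O)[O-])cc2)[n:6][n:7]1`. As drawn, from left to right, this step is a ring closure of an N-acyl nitrile imine to a 1,3,4-oxadiazole. What sits at the two atoms that meet? C4 carries a benzene ring, and that ring bears a nitro group para to C4. On its other side C4 is joined to N6 by a triple bond. The partner atom is O9, the oxygen of a carbonyl group, double-bonded to C8. And what else is on C8? You find a methyl group and N7, which makes the unit on N7 an acetyl group. Read along the chain of the reactant and you meet O9, C8, N7, N6 and C4 in that sequence. Where are the charges? N7 carries a formal negative charge and N6 a formal positive charge, on neighbouring atoms of the chain. Now turn to the product. What do you see there? It has a five-membered ring that holds all five of these atoms, and no ring atom carries a formal charge. Which bonds change between the two drawings? One new bond forms, C4-O9, and it closes the ring. C8-O9 drops to a single bond. N7-C8 rises to a double bond. C4-N6, drawn triple in the reactant, is drawn double in the product. All barriers rest on electronic energies from B3LYP-D3(BJ)/def2-SVP; no structure was relaxed in a solvent model: each such model acts on the gas-phase geometries as they are; a barrier is counted from the reactant at its lowest located minimum. This step's barrier is 5.8 kcal/mol in the gas phase and 7.2 kcal/mol in a conductor-like polarizable continuum model of acetonitrile: the change of medium shifts the barrier by +1.4 kcal/mol. Among the steps counted for the class, 134 in all, a median shift of +1.5 kcal/mol is found, and a span of +0.6 kcal/mol to +1.9 kcal/mol for eight of ten; this step is one of the counted; it lies within that span. Should a further step of the class come up, add 1.5 kcal/mol to the value in the gas phase, and the result estimates that step's barrier in the conductor-like model of acetonitrile; the margin that goes with the estimate is 0.9 kcal/mol, the farthest that the span runs from its median; the margin is on the shift alone, not on how true the continuum model is; more than half of the median shift is margin here (0.9 kcal/mol of 1.5 kcal/mol): the direction carries to a further step, the size much less so. Worked through for this step, 5.8 kcal/mol plus 1.5 kcal/mol equals 7.3 kcal/mol, and the calculation in the conductor-like model of acetonitrile has 7.2 kcal/mol, and that leaves 0.1 kcal/mol, inside the margin; the barrier in the gas phase, left as it is, lies 1.4 kcal/mol from the value computed in the conductor-like model of acetonitrile.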